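`Fc1c(F)c(F)c(C(c2c(F)c(F)c(F)c(F)c2F)[S@@H+:9][SiH2-:6])c(F)c1F`

How high is the barrier of the step drawn below, and which number does that word stand for?

The bond Si6-H9 has to be made and the bond S9-H9 has to be broken in `Fc1c(F)c(F)c(C(c2c(F)c(F)c(F)c(F)c2F)[S@@H+:9][SiH2-:6])c(F)c1F>>Fc1c(F)c(F)c(C(c2c(F)c(F)c(F)c(F)c2F)[S:9][SiH3:6])c(F)c1F`. The step drawn here, read from left to right, is a shift of a hydrogen from sulfur to silicon in the Lewis adduct of a silylene with a single thiol molecule, the second half of the insertion into the S-H bond, computed in the gas phase. On the left, S9 carries H9 and a formal positive charge, and it is bonded to Si6, which carries a formal negative charge and two other hydrogens. The carbon on S9 bears two pentafluorophenyl rings on both sides of the arrow. On the right, Si6 holds three hydrogens, the former H9 among them, and neither atom bears a formal charge. What is open can be put as three questions. How high is the saddle point between these two ends? What becomes of that height when the kind of energy changes? And what becomes of it when the level of theory changes on the same structures?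

To fix the terms, unless something else is named, an energy here is an electronic energy at ωB97M-V/def2-TZVP on geometries from B3LYP-D3(BJ)/def2-SVP in the gas phase and a barrier is counted from the reactant at its lowest located minimum. Starting from the bare electronic energy, the calculation finds a barrier that comes to 18.3 kcal/mol in electronic energy above the reactant at its lowest located minimum at ωB97M-V/def2-TZVP//B3LYP-D3(BJ)/def2-SVP in the gas phase.

With zero-point energy included, the step has a barrier that comes to 16.0 kcal/mol in electronic energy with zero-point energy above the reactant at its lowest located minimum at ωB97M-V/def2-TZVP//B3LYP-D3(BJ)/def2-SVP in the gas phase. The level of the geometries carries the same comparison: at B3LYP-D3(BJ)/def2-SVP in the gas phase, electronic energy with zero-point energy in place of electronic energy lowers the barrier, counted from the reactant at its lowest located minimum, by 2.3 kcal/mol.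

The enthalpy of activation is the difference in enthalpy between the saddle point and the reactant minimum. For this step the value is a barrier that comes to 15.9 kcal/mol in enthalpy above the reactant at its lowest located minimum at ωB97M-V/def2-TZVP//B3LYP-D3(BJ)/def2-SVP in the gas phase. At B3LYP-D3(BJ)/def2-SVP in the gas phase, enthalpy in place of electronic energy lowers the barrier, counted from the reactant at its lowest located minimum, by 2.4 kcal/mol.

Free energy comes next, with all vibrations harmonic, and here the step has a barrier that comes to 15.6 kcal/mol in free energy (harmonic, 1 atm) above the reactant at its lowest located minimum at ωB97M-V/def2-TZVP//B3LYP-D3(BJ)/def2-SVP in the gas phase. At B3LYP-D3(BJ)/def2-SVP in the gas phase, free energy (harmonic, 1 atm) in place of electronic energy lowers the barrier, counted from the reactant at its lowest located minimum, by 2.7 kcal/mol. The other standard state gives a barrier that comes to 15.6 kcal/mol in free energy (harmonic, 1 M) above the reactant at its lowest located minimum at ωB97M-V/def2-TZVP//B3LYP-D3(BJ)/def2-SVP in the gas phase.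

Treating the low modes after Grimme, the calculation arrives at a barrier that comes to 15.8 kcal/mol in free energy (low modes after Grimme, 1 atm) above the reactant at its lowest located minimum at ωB97M-V/def2-TZVP//B3LYP-D3(BJ)/def2-SVP in the gas phase. At B3LYP-D3(BJ)/def2-SVP in the gas phase, free energy (low modes after Grimme, 1 atm) in place of electronic energy lowers the barrier, counted from the reactant at its lowest located minimum, by 2.5 kcal/mol. With that treatment, the other standard state gives a barrier that comes to 15.8 kcal/mol in free energy (low modes after Grimme, 1 M) above the reactant at its lowest located minimum at ωB97M-V/def2-TZVP//B3LYP-D3(BJ)/def2-SVP in the gas phase.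

Now the geometries stay and the level of theory changes. Level after level on the same structures (the saddle point and the minima on both sides, from B3LYP-D3(BJ)/def2-SVP), the barrier in electronic energy above the reactant at its lowest located minimum in the gas phase reads 15.2 kcal/mol at B3LYP-D3(BJ)/def2-SVP, 16.5 kcal/mol at B3LYP/6-31G(d), 18.6 kcal/mol at M06-2X/6-31G(d), 14.7 kcal/mol at PBE0-D3(BJ)/def2-SVP and 18.3 kcal/mol at ωB97M-V/def2-TZVP. Each result can then be set against the level that supplied the geometries. Taking them in turn, in electronic energy in the gas phase, the change from B3LYP-D3(BJ)/def2-SVP to B3LYP/6-31G(d)//B3LYP-D3(BJ)/def2-SVP raises the barrier, counted from the reactant at its lowest located minimum, by 1.3 kcal/mol. Next, in electronic energy in the gas phase, the change from B3LYP-D3(BJ)/def2-SVP to M06-2X/6-31G(d)//B3LYP-D3(BJ)/def2-SVP raises the barrier, counted from the reactant at its lowest located minimum, by 3.4 kcal/mol. Last, in electronic energy in the gas phase, the change from B3LYP-D3(BJ)/def2-SVP to PBE0-D3(BJ)/def2-SVP//B3LYP-D3(BJ)/def2-SVP moves the barrier, counted from the reactant at its lowest located minimum, by 0.5 kcal/mol: the two values count as about the same.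

Where does the step lead? It ends at the product, in which S9 is bonded to carbon and to Si6.

The step has a -44.5 kcal/mol reaction energy in electronic energy between the minima at the two ends of the path at B3LYP-D3(BJ)/def2-SVP in the gas phase.

The step shows a -46.4 kcal/mol reaction energy in electronic energy between the minima at the two ends of the path at ωB97M-V/def2-TZVP//B3LYP-D3(BJ)/def2-SVP in the gas phase.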